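Student: What exactly changes between the two sides of this azide, atom by atom?

Tutor: Start with the groups at the reacting atoms, in the reaction as drawn: `c1ccc(/[CH:9]=[CH:6]\[CH2:5][N:1]=[N+:8]=[N-:7])nc1>>c1ccc([C@@H:9]([N:7]=[N+:8]=[N-:1])[CH:6]=[CH2:5])nc1`.

The step drawn here, read from left to right, is a [3,3]-sigmatropic shift of an allylic azide (Winstein rearrangement).

On the left, C5 is a methylene carbon that holds the azide group through N1. Within that azide group, N1 is the nitrogen bound to carbon, N8 is the central nitrogen with a formal positive charge, and N7 is the terminal nitrogen with a formal negative charge. At the other end of the three-carbon chain, C9 carries a pyridine ring, joined through the ring carbon next to the ring nitrogen. The double bond between C6 and C9 is drawn with Z geometry.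

On the right stands an isomer of that molecule, an azide with a vinyl group made up of C6 and C5, in which C5 is the methylene end. C9 is a stereocentre here, drawn in one configuration.

N7-C9 is the new bond, and N1-C5 is lost. C5-C6 rises to a double bond, and C6-C9 drops to a single bond. The azide group has changed its point of attachment: N7, terminal on the left, is the carbon-bound nitrogen on the right, and N1 is the terminal nitrogen with the formal negative charge.

The level is B3LYP-D3(BJ)/def2-SVP in the gas phase, for geometries and harmonic frequencies too; both reaction energies are taken between the reactant and the product, each at its lowest located minimum, the reactant side's energy being taken off the product side's; throughout this class one molecule becomes another.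

In electronic energy the reaction energy is 5.2 kcal/mol, with zero-point energy 4.4 kcal/mol: this step's correction comes to -0.8 kcal/mol.

Every vibration keeps some energy even at absolute zero, its zero-point energy; the number of molecules stays the same, so no free motion is traded for vibration: the correction comes from vibrations that have grown stiffer or softer.

Taking every class together, over 14,077 computed steps in which one molecule becomes another, none larger than 26 non-hydrogen atoms, the median of the corrections is 0.0 kcal/mol and four in five fall between -0.9 kcal/mol and +1.8 kcal/mol; for a step whose class is not counted, that gives: the electronic reaction energy as it stands, margin 1.8 kcal/mol.

In this one class 108 steps are counted: median correction -0.5 kcal/mol, four fifths of them between -0.9 kcal/mol and -0.3 kcal/mol; the step told here stands inside that range.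

For a further step of the class: take 0.5 kcal/mol off its electronic reaction energy to obtain the one with zero-point energy; margin 0.4 kcal/mol, as far as that range reaches from the median; what the margin covers is the correction's spread, not the error of a reaction energy.

Here the rule by the count of molecules leaves 5.2 kcal/mol as it stands, and the calculation gives 4.4 kcal/mol: a gap of 0.8 kcal/mol, inside that rule's margin of 1.8 kcal/mol.

By the class's rule the estimate is 5.2 kcal/mol less 0.5 kcal/mol, or 4.7 kcal/mol: a gap of 0.3 kcal/mol to the computed 4.4 kcal/mol, inside that rule's margin of 0.4 kcal/mol; the nearer estimate is the class's.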